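A carbonyl group, a diazo group and a pyridine ring sit on or next to the three reacting carbons of this ketone: `O=[C:1]([CH:5]=[N+:9]=[N-:7])[CH2:3]c1ccccn1>>[N:7]#[N:9].O=[C:1]=[CH:5][CH2:3]c1ccccn1`. As drawn, from left to right, this step is a Wolff rearrangement.

What does each reacting carbon bear in the reactant? C1 is the carbonyl carbon: it carries the oxygen and has two carbon neighbours, C3 and C5. C5 carries one hydrogen and the diazo group, in which N9 is bonded to C5 and to the terminal N7. As drawn, N9 has a formal positive charge and N7 a formal negative charge. C3 is a methylene carbon with two hydrogens, bonded to C1 and to the pyridine ring, at the ring carbon next to the ring nitrogen.

Which parts of the molecule take no part in the change? The pyridine ring has six atoms, five carbons and one nitrogen, and none of its bonds is among those that change. The bond from C3 to the ring is drawn the same on both sides, as is the carbon-oxygen double bond. No bond to hydrogen changes.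

Which bonds break? Two do. C3-C1 breaks, and C5-N9 breaks.

Which bond forms? One does. C3-C5 forms, so the methylene carbon with its ring is bonded to C5 in place of C1.

Which bonds change their order as drawn? C1-C5 rises to a double bond. N9-N7 rises to a triple bond.

What comes out? One molecule gives two: molecular nitrogen, made of N7 and N9 alone, and a ketene. New in the ketene is its pair of adjacent double bonds at C1, which now bears the oxygen and C5 and no third neighbour, while C5 bears C1, C3 and its hydrogen.

Both barriers count from the reactant at its lowest located minimum, at B3LYP-D3(BJ)/def2-SVP, with geometries and harmonic frequencies of that level, as an ideal gas at 298.15 K and 1 atm; in this class one molecule passes through the saddle point. A Gibbs free energy of activation adds to the electronic barrier the changes in zero-point energy, thermal enthalpy and, times minus the temperature, entropy. 44.1 kcal/mol in electronic energy, 38.6 kcal/mol in free energy: a correction of -5.5 kcal/mol. The entropy term alone comes to -2.5 kcal/mol: a single molecule keeps its translation and nearly all its rotation on the way to the saddle point. 104 reactions of the class are counted: their median correction is -4.9 kcal/mol, and four of five run from -5.6 kcal/mol to -3.6 kcal/mol; here it lies inside that range. What to try on a further reaction of the class: take off 4.9 kcal/mol, allow a margin of 1.3 kcal/mol; at least four cases in five stayed inside that. For this reaction the median correction gives 39.2 kcal/mol, the computed barrier 38.6 kcal/mol: a gap of 0.6 kcal/mol, inside the margin.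

How often such an estimate holds was counted on some computed cases of the class; for further cases it may hold less often.

On the same geometries the more reliable ωB97M-V/def2-TZVP gives this step an electronic barrier of 33.7 kcal/mol.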